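`CC(C)[C:6]1=[CH:9][C:7](=O)[C@@H:4]1Cl`

A: The bonds to name are C7-C4, C7-C9, C6-C4 and C9-C6, all in `CC(C)[C:6]1=[CH:9][C:7](=O)[C@@H:4]1Cl>>CC(C)/[C:6]([CH:9]=[C:7]=O)=[CH:4]\Cl`.

B: Which of them is lost, and what happens to the other three?

A: C7-C4 breaks. C7-C9 rises to a double bond, C6-C4 rises to a double bond, and C9-C6 drops to a single bond. The drawn reactant has a ring of four carbons, with the carbonyl oxygen on C7, the chlorine on C4 and the isopropyl group on C6. C7-C4 is a side of that ring, so the ring opens.

B: What kind of step is that?

A: As drawn, from left to right, this step is an electrocyclic ring opening of a cyclobutenone to a vinylketene.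

B: Where do the structures come from?

A: The saddle point and the minima on both sides were optimised at B3LYP-D3(BJ)/def2-SVP. Every other level is a single point on those structures.

B: Then there are three questions. How high is the barrier at that level? What separates the two sides? How far do the numbers differ at the other levels?

A: We need a convention for that: barriers are counted from the reactant at its lowest located minimum; unless something else is named they are given in electronic energy, in the gas phase, at B3LYP-D3(BJ)/def2-SVP. On that count the saddle point stands at a barrier of 22.5 kcal/mol in electronic energy above the reactant at its lowest located minimum at B3LYP-D3(BJ)/def2-SVP in the gas phase.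

B: And the two sides?

A: For them the calculation has a 0.0 kcal/mol reaction energy in electronic energy between the separate, relaxed molecules of the two sides at B3LYP-D3(BJ)/def2-SVP in the gas phase.

B: Change the basis set alone. What appears?

A: On those geometries the calculation gives a barrier of 23.0 kcal/mol in electronic energy above the reactant at its lowest located minimum at B3LYP-D3(BJ)/6-31G(d)//B3LYP-D3(BJ)/def2-SVP in the gas phase. In electronic energy in the gas phase, the change from B3LYP-D3(BJ)/def2-SVP to B3LYP-D3(BJ)/6-31G(d)//B3LYP-D3(BJ)/def2-SVP moves the barrier, counted from the reactant at its lowest located minimum, by 0.5 kcal/mol, which counts as about the same. The two sides there are separated by a 1.8 kcal/mol reaction energy in electronic energy between the separate, relaxed molecules of the two sides at B3LYP-D3(BJ)/6-31G(d)//B3LYP-D3(BJ)/def2-SVP in the gas phase.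

B: Now keep the basis set of the optimisation and change the functional.

A: That level yields a barrier of 25.0 kcal/mol in electronic energy above the reactant at its lowest located minimum at PBE0-D3(BJ)/def2-SVP//B3LYP-D3(BJ)/def2-SVP in the gas phase. In electronic energy in the gas phase, the change from B3LYP-D3(BJ)/def2-SVP to PBE0-D3(BJ)/def2-SVP//B3LYP-D3(BJ)/def2-SVP raises the barrier, counted from the reactant at its lowest located minimum, by 2.5 kcal/mol. For the two sides we have a 4.1 kcal/mol reaction energy in electronic energy between the separate, relaxed molecules of the two sides at PBE0-D3(BJ)/def2-SVP//B3LYP-D3(BJ)/def2-SVP in the gas phase.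

B: One level remains, and it differs in functional and basis set alike. What does it give?

A: The saddle point there has a barrier of 25.8 kcal/mol in electronic energy above the reactant at its lowest located minimum at ωB97X-D/def2-TZVP//B3LYP-D3(BJ)/def2-SVP in the gas phase. In electronic energy in the gas phase, the change from B3LYP-D3(BJ)/def2-SVP to ωB97X-D/def2-TZVP//B3LYP-D3(BJ)/def2-SVP raises the barrier, counted from the reactant at its lowest located minimum, by 3.3 kcal/mol. Between the two sides the same single points give a 2.1 kcal/mol reaction energy in electronic energy between the separate, relaxed molecules of the two sides at ωB97X-D/def2-TZVP//B3LYP-D3(BJ)/def2-SVP in the gas phase.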